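Question: for the step `c1cncc([C:8]2([N+:1](=[O:9])[O-:3])CC[CH2:7]2)c1>>[O:9]=[N:1][OH:3].c1cncc([C:8]2=[CH:7]CC2)c1`, how high is the barrier at each level of theory applied to one set of structures?

The bonds to account for are these: H7-O3 forms, H7-C7 breaks and C8-N1 breaks. In the reactant, C8 is a carbon of the four-membered ring and carries both the nitro group and the pyridine ring. C7 is its neighbour in that ring and carries H7. Within the nitro group, N1 is bonded to O9 and O3, with a formal positive charge on N1 and a formal negative charge on O3. On the product side, N1 is still bonded to O9 and O3, the former H7 sits on O3, and C7-C8 has become the double bond of the four-membered ring. As drawn, from left to right, this step is a five-centre loss of nitrous acid from a nitroalkane.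

The saddle point and the minima on both sides were optimised at B3LYP-D3(BJ)/def2-SVP, and the two other levels are single points on those structures. What barrier does each level give for this step, and how far does each single-point barrier lie from that of the geometry's own level? The level is B3LYP-D3(BJ)/def2-SVP in the gas phase, the energies are given in electronic energy and a barrier is counted from the reactant at its lowest located minimum, unless something else is named.

The geometry's own level yields a barrier of 42.5 kcal/mol at B3LYP-D3(BJ)/def2-SVP in the gas phase, in electronic energy, above the reactant at its lowest located minimum. The first single point returns a barrier of 51.3 kcal/mol at M06-2X/6-31G(d)//B3LYP-D3(BJ)/def2-SVP in the gas phase, in electronic energy, above the reactant at its lowest located minimum. The second single point returns a barrier of 47.9 kcal/mol at M06-2X/def2-TZVP//B3LYP-D3(BJ)/def2-SVP in the gas phase, in electronic energy, above the reactant at its lowest located minimum.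

Now the energy of the two sides of the step. The geometry's own level yields a 25.1 kcal/mol reaction energy at B3LYP-D3(BJ)/def2-SVP in the gas phase, in electronic energy, between the separate, relaxed molecules of the two sides. For the first single point the answer is a 25.4 kcal/mol reaction energy at M06-2X/6-31G(d)//B3LYP-D3(BJ)/def2-SVP in the gas phase, in electronic energy, between the separate, relaxed molecules of the two sides. For the second single point the answer is a 20.3 kcal/mol reaction energy at M06-2X/def2-TZVP//B3LYP-D3(BJ)/def2-SVP in the gas phase, in electronic energy, between the separate, relaxed molecules of the two sides.

That leaves the distance of each single-point barrier from the barrier of the geometry's own level, taken in the same order. From B3LYP-D3(BJ)/def2-SVP to M06-2X/6-31G(d)//B3LYP-D3(BJ)/def2-SVP the barrier, counted from the reactant at its lowest located minimum, rises by 8.8 kcal/mol; both barriers are in electronic energy in the gas phase. For the second single point, from B3LYP-D3(BJ)/def2-SVP to M06-2X/def2-TZVP//B3LYP-D3(BJ)/def2-SVP the barrier, counted from the reactant at its lowest located minimum, rises by 5.4 kcal/mol; both barriers are in electronic energy in the gas phase.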